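Two bonds have to be made in `C[N-:7][N+:1]#[C:3]c1ccccc1.CS[C:9]#[CH:5]>>CS[c:9]1[c:3](-c2ccccc2)[n:1][n:7](C)[cH:5]1`: C3-C9 and N7-C5. C3-N1 and C9-C5, each drawn triple on the left, remain in the ring on the right. N7 carries a methyl group, C3 the phenyl group, C9 the methylthio group and C5 its hydrogen. Joining the two molecules closes a five-membered ring.

The step drawn here, read from left to right, is a 1,3-dipolar cycloaddition of a nitrile imine to an alkyne.

How high is the saddle point of this step, and does its height stay one number when the kind of energy, the level or the medium changes?

Take the starting figure. The level is ωB97M-V/def2-TZVP//B3LYP-D3(BJ)/def2-SVP in the gas phase, the energies are given in electronic energy and a barrier is counted from the complex of the two partners, unless something else is named. On that footing the step has a barrier of 9.6 kcal/mol at ωB97M-V/def2-TZVP//B3LYP-D3(BJ)/def2-SVP in the gas phase, in electronic energy, above the complex of the two partners.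

What does the kind of energy do to this figure? Zero-point energy is the vibrational energy that a molecule keeps even at absolute zero of temperature. With this term included, the step shows a barrier of 9.8 kcal/mol at ωB97M-V/def2-TZVP//B3LYP-D3(BJ)/def2-SVP in the gas phase, in electronic energy with zero-point energy, above the complex of the two partners. The next kind gives a barrier of 8.7 kcal/mol at ωB97M-V/def2-TZVP//B3LYP-D3(BJ)/def2-SVP in the gas phase, in enthalpy, above the complex of the two partners. Then comes a barrier of 13.3 kcal/mol at ωB97M-V/def2-TZVP//B3LYP-D3(BJ)/def2-SVP in the gas phase, in free energy (harmonic, 1 atm), above the complex of the two partners, and the other standard state brings a barrier of 13.3 kcal/mol at ωB97M-V/def2-TZVP//B3LYP-D3(BJ)/def2-SVP in the gas phase, in free energy (harmonic, 1 M), above the complex of the two partners. The treatment of the low modes yields a barrier of 11.5 kcal/mol at ωB97M-V/def2-TZVP//B3LYP-D3(BJ)/def2-SVP in the gas phase, in free energy (low modes after Grimme, 1 atm), above the complex of the two partners. Its counterpart in the other standard state is a barrier of 11.5 kcal/mol at ωB97M-V/def2-TZVP//B3LYP-D3(BJ)/def2-SVP in the gas phase, in free energy (low modes after Grimme, 1 M), above the complex of the two partners.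

What happens when the geometries stay and the level changes? The barrier in electronic energy above the complex of the two partners in the gas phase, always with the saddle point and the minima on both sides as optimised at B3LYP-D3(BJ)/def2-SVP, comes to 7.7 kcal/mol at B3LYP-D3(BJ)/def2-SVP, 9.1 kcal/mol at B3LYP/6-31G(d), 7.0 kcal/mol at B3LYP-D3(BJ)/6-31G(d), 6.7 kcal/mol at PBE0-D3(BJ)/def2-SVP and 9.6 kcal/mol at ωB97M-V/def2-TZVP.

How does each level stand against the level of the geometries? Taking them one at a time, set against B3LYP-D3(BJ)/def2-SVP, B3LYP/6-31G(d)//B3LYP-D3(BJ)/def2-SVP raises the barrier, counted from the complex of the two partners, by 1.4 kcal/mol; both barriers are in electronic energy in the gas phase. Next, set against B3LYP-D3(BJ)/def2-SVP, B3LYP-D3(BJ)/6-31G(d)//B3LYP-D3(BJ)/def2-SVP moves the barrier, counted from the complex of the two partners, by 0.7 kcal/mol: the two values count as about the same; both barriers are in electronic energy in the gas phase. Finally, set against B3LYP-D3(BJ)/def2-SVP, PBE0-D3(BJ)/def2-SVP//B3LYP-D3(BJ)/def2-SVP moves the barrier, counted from the complex of the two partners, by 1.0 kcal/mol: the two values count as about the same; both barriers are in electronic energy in the gas phase.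

And the medium around the molecules? For the first solvent, the barrier, counted from the complex of the two partners, moves by 0.8 kcal/mol on the way from the gas phase into a conductor-like polarizable continuum model of acetonitrile, at B3LYP-D3(BJ)/def2-SVP, in electronic energy: the two values count as about the same, and the barrier, counted from the complex of the two partners, moves by 0.6 kcal/mol on the way from the gas phase into the SMD (solvation model based on density) continuum model of acetonitrile, at B3LYP-D3(BJ)/def2-SVP, in electronic energy: the two values count as about the same. For the second solvent, the barrier, counted from the complex of the two partners, moves by 0.4 kcal/mol on the way from the gas phase into a conductor-like polarizable continuum model of toluene, at B3LYP-D3(BJ)/def2-SVP, in electronic energy: the two values count as about the same, and the barrier, counted from the complex of the two partners, moves by 0.3 kcal/mol on the way from the gas phase into the SMD (solvation model based on density) continuum model of toluene, at B3LYP-D3(BJ)/def2-SVP, in electronic energy: the two values count as about the same.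

Where does the step lead?

The step has a -105.0 kcal/mol reaction energy at B3LYP-D3(BJ)/def2-SVP in the gas phase, in electronic energy, between the minima at the two ends of the path.

The step also shows a -107.9 kcal/mol reaction energy at ωB97M-V/def2-TZVP//B3LYP-D3(BJ)/def2-SVP in the gas phase, in electronic energy, between the minima at the two ends of the path.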